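Note to self: start from what the forecaster had in hand. It had the structures, the bonds that change, the level, the medium and the question; it had no number from the calculation. The step as drawn is `CC(C)O[C:3](=[CH2:1])[CH2:7][Se@:9](C)=[O:2]>>CC(C)O[C:3]([CH2:1][O:2][Se:9]C)=[CH2:7]`.

As drawn, from left to right, this step is a [2,3]-sigmatropic rearrangement of an allylic sulfoxide or selenoxide (the Mislow-Evans type).

Reading the left side: C1 is a terminal methylene carbon, double-bonded to C3. C3 carries the isopropoxy group and is joined to the methylene carbon C7. C7 is bonded to Se9, which carries a methyl group and O2. Reading the right side: C1-O2 forms, C7-Se9 breaks, C1-C3 drops to a single bond and C3-C7 rises to a double bond. Se9-O2, drawn double on the left, is drawn single on the right, and selenium keeps its methyl group.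

Now the forecast, kept short. The forecaster reasoned that the six-electron cyclic array was thermally allowed and should pass with a low barrier. It pictured some charge separation in the transition state, with negative character on the oxygen end and positive character spread over C1, C3 and C7. The forecaster thought the lone pair of the isopropoxy group would support that positive allyl fragment and lower the barrier, but was probably mistaken about that support: the group sits on the middle carbon, C3, where an allyl cation's lowest empty orbital has a node. The forecaster expected C1-O2 to be long at the transition state and C7-Se9 to be stretched beyond its normal length. It reasoned that the new carbon-oxygen bond was strong and the lost selenium-carbon bond weak, so the transition state should come before the midpoint. The forecaster expected bond-breaking to be moderately advanced and bond-making to have scarcely begun, so it judged the transition state early.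

Now the calculation, beginning at the saddle point, where the reacting atoms form a ring of five atoms. The optimised structure has a single imaginary frequency of 275i cm-1, and the path runs in one stage.

Geometry next. The forming bond runs to a C1-O2 distance of 1.42 Å at the product end of the path and passes through a C1-O2 distance of 2.11 Å at the transition state. The forecast of 2.10 Å for C1-O2 is 0.01 Å shorter than the calculated value and counts as a hit. The breaking bond starts from a C7-Se9 distance of 2.03 Å at the reactant end of the path and stands at a C7-Se9 distance of 2.60 Å at the transition state. The forecast of 2.38 Å for C7-Se9 is 0.22 Å shorter than the calculated value.

Then the electrons. For these notes, the charges are IAO charges and the bond orders are of Wiberg's kind, in the IAO basis, at B3LYP-D3(BJ)/def2-SVP. Selenium carries a charge of 1.09 e on Se9 at the reactant end of the path, and at the saddle point it carries a charge of 0.71 e on Se9 at the transition state. The oxygen starts with a charge of -0.87 e on O2 at the reactant end of the path and reaches a charge of -0.71 e on O2 at the transition state.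

At the saddle point the two bonds in play stand at a bond order of 0.34 for C1-O2 and a bond order of 0.34 for C7-Se9. Around the allyl frame the calculation has a bond order of 1.40 for C3-C7 and a bond order of 1.41 for C1-C3, and the selenium-oxygen link shows a bond order of 1.16 for Se9-O2. How far along is each bond? C1-O2 has made 34% of its change in bond order, and C7-Se9 has made 57% of its change in bond order. The two forming and breaking bonds have made 46% of their change in bond order on average, with a synchronicity of 0.75 at the transition state. The blind forecast that the transition state would be early does not hold: the transition state is central. At the transition state, C1-O2 is less advanced than C7-Se9. The motion at the saddle point is worth a line too: C1-O2 makes up 78% of the stretching of the two forming and breaking bonds in the imaginary mode.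

That leaves the energy. The level is ωB97M-V/def2-TZVP//B3LYP-D3(BJ)/def2-SVP in the gas phase, the energies are given in electronic energy with zero-point energy and a barrier is counted from the reactant at its lowest located minimum, unless something else is named. The step as drawn has a reaction energy that comes to -12.6 kcal/mol in electronic energy with zero-point energy between the reactant and the product, each at its lowest located minimum at ωB97M-V/def2-TZVP//B3LYP-D3(BJ)/def2-SVP in the gas phase. A side note on media: at B3LYP-D3(BJ)/def2-SVP, in electronic energy, the SMD (solvation model based on density) continuum model of acetonitrile in place of the gas phase raises the barrier, counted from the reactant at its lowest located minimum, by 2.7 kcal/mol. At B3LYP-D3(BJ)/def2-SVP, in electronic energy, a conductor-like polarizable continuum model of toluene in place of the gas phase raises the barrier, counted from the reactant at its lowest located minimum, by 1.4 kcal/mol. Back to the gas phase and up the ladder of methods: on the geometries optimised at B3LYP-D3(BJ)/def2-SVP, the saddle point's and those of the minima on both sides, the barrier in electronic energy with zero-point energy above the reactant at its lowest located minimum in the gas phase comes to 12.4 kcal/mol at B3LYP-D3(BJ)/def2-SVP, 15.9 kcal/mol at PBE0-D3(BJ)/def2-SVP, 18.5 kcal/mol at PBE0-D3(BJ)/def2-TZVP, 22.6 kcal/mol at ωB97X-D/def2-TZVP and 21.8 kcal/mol at ωB97M-V/def2-TZVP. The blind forecast of 12.0 kcal/mol for the barrier in electronic energy with zero-point energy above the reactant at its lowest located minimum at ωB97M-V/def2-TZVP//B3LYP-D3(BJ)/def2-SVP in the gas phase lies 9.8 kcal/mol under the calculated value.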